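Start with the bonds to be made and broken, read by atom label off the drawing: `C[C:4]1(C)[C:5](=O)[O:2][C@@H:9]1c1ccccc1F>>C[C:4](C)=[CH:9]c1ccccc1F.O=[C:5]=[O:2]`. C4-C5 and C9-O2 break, and C4-C9 and O2-C5 each rise to a double bond. The step drawn here, read from left to right, is a loss of carbon dioxide from a beta-lactone ([2+2] cycloreversion to an alkene).

The left side is one molecule, `C[C:4]1(C)[C:5](=O)[O:2][C@@H:9]1c1ccccc1F`, built on a four-membered ring. Its ring atoms run C4, C5, O2, C9, and the single bond from C9 back to C4 closes the loop. C4 carries two methyl groups. C5 is the carbonyl carbon, with its carbonyl oxygen outside the ring, and O2 is the ring oxygen. C9 carries one hydrogen and a phenyl ring with a fluorine on the carbon next to the point of attachment, and it is the one stereocentre drawn in the reactant. The right side is two molecules. One is the alkene `C[C:4](C)=[CH:9]c1ccccc1F`, where the two methyl groups on one end of the double bond leave it with no cis and trans forms, and the stereocentre at C9 is gone. The other is carbon dioxide, `O=[C:5]=[O:2]`, made up of C5, O2 and the former carbonyl oxygen. Every bond on the product side joins atoms that are already bonded on the left.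

Electronic energies in the gas phase are used throughout; each reaction energy is taken between the separate, relaxed molecules of the two sides; the two levels differ in how the energy is computed, not in the structures: the geometries are those of B3LYP-D3(BJ)/def2-SVP. At B3LYP/def2-SVP this step's reaction energy is -14.6 kcal/mol; at B3LYP-D3(BJ)/def2-SVP it is -9.2 kcal/mol; the shift is +5.4 kcal/mol. For this class (172 counted steps), shifts run from +3.4 kcal/mol to +4.8 kcal/mol in eight cases of ten, with a median of +4.2 kcal/mol; among those counted, this step lies over that span. With a further step of this class in hand, add 4.2 kcal/mol to its reaction energy at B3LYP/def2-SVP to estimate the one at B3LYP-D3(BJ)/def2-SVP, with a margin of 0.8 kcal/mol, as far as that span reaches from the median; the margin tells how well the one level can stand in for the other in this class, not how accurate either is. Applied to this step, the rule turns -14.6 kcal/mol into -10.4 kcal/mol (plus 4.2 kcal/mol); the value computed at B3LYP-D3(BJ)/def2-SVP is -9.2 kcal/mol; the difference, 1.2 kcal/mol, is outside the margin.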